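The step as drawn is `O=[N+]([O-])/[CH:3]=[CH:5]/[CH:4]=[CH2:2].C/[CH:8]=[CH:1]/C=O>>C[C@@H:8]1[CH2:2][CH:4]=[CH:5][C@@H:3]([N+](=O)[O-])[C@H:1]1C=O`. In the first molecule the nitro group sits on C3, at one end of the carbon chain C3, C5, C4, C2. The other end, C2, is a methylene end that carries no group. In the second molecule the formyl group sits on C1 and the methyl group sits on C8, the two carbons of the double bond C8-C1.

Which bonds have to change? Two new bonds form, C2-C8 and C3-C1. C2-C4, C5-C3 and C8-C1 each drop to a single bond, and C4-C5 rises to a double bond. The drawn product holds a ring of six carbons, with the nitro group on C3, the formyl group on C1 and the methyl group on C8.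

As drawn, from left to right, this step is a Diels-Alder reaction.

The saddle point in the calculation is endo, with the formyl group as the reference group, and s-cis. What stands open? How high does it lie, how does that height move between levels on fixed structures, and where does the step end?

Take the height. Here the level is ωB97M-V/def2-TZVP//B3LYP-D3(BJ)/def2-SVP in the gas phase, energies are told in electronic energy and a barrier is measured from the separated molecules, save where something else is named. The saddle point of this step lies at a barrier of 18.2 kcal/mol in electronic energy above the separated molecules at ωB97M-V/def2-TZVP//B3LYP-D3(BJ)/def2-SVP in the gas phase.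

Is that the only value the same structures can give? Several levels can be applied to one set of geometries. Keeping the structures of the saddle point and of the minima on both sides as B3LYP-D3(BJ)/def2-SVP gave them, the barrier in electronic energy above the separated molecules in the gas phase is 11.1 kcal/mol at B3LYP-D3(BJ)/def2-SVP, 22.8 kcal/mol at B3LYP/6-31G(d), 11.3 kcal/mol at B3LYP-D3(BJ)/6-31G(d), 15.0 kcal/mol at M06-2X/6-311+G(d,p) and 18.2 kcal/mol at ωB97M-V/def2-TZVP.

How large is each shift against the level that produced the geometries? The first comparison changes the basis set and drops the D3(BJ) term.

Set against B3LYP-D3(BJ)/def2-SVP, B3LYP/6-31G(d)//B3LYP-D3(BJ)/def2-SVP raises the barrier, counted from the separated molecules, by 11.7 kcal/mol; both barriers are in electronic energy in the gas phase.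

The second comparison keeps that same basis set and restores the term.

Set against B3LYP-D3(BJ)/def2-SVP, B3LYP-D3(BJ)/6-31G(d)//B3LYP-D3(BJ)/def2-SVP moves the barrier, counted from the separated molecules, by 0.2 kcal/mol: the two values count as about the same; both barriers are in electronic energy in the gas phase.

The third comparison changes both the functional and the basis set.

Set against B3LYP-D3(BJ)/def2-SVP, M06-2X/6-311+G(d,p)//B3LYP-D3(BJ)/def2-SVP raises the barrier, counted from the separated molecules, by 3.9 kcal/mol; both barriers are in electronic energy in the gas phase.

Where does the step lead, once both new bonds stand in the ring?

The step shows a -34.4 kcal/mol reaction energy in electronic energy between the minima at the two ends of the path at B3LYP-D3(BJ)/def2-SVP in the gas phase.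

It also shows a -39.3 kcal/mol reaction energy in electronic energy between the minima at the two ends of the path at ωB97M-V/def2-TZVP//B3LYP-D3(BJ)/def2-SVP in the gas phase.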